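Notes to self on the ethyl shift from oxygen to nitrogen. Start at the reactant end, with every bond as drawn: `[H]/N=C(\N)[N:9](C)[O:2][CH2:6]C`. N9 is the nitrogen that hangs on the amidine carbon; it also carries a methyl group and the oxygen O2. O2 in turn carries the ethyl group through its methylene carbon C6. So the chain of interest is N9, then O2, then C6, three atoms in a row.

The product is `[H]/N=C(\N)[N+:9](C)([O-:2])[CH2:6]C`. Here N9 has four substituents and a formal positive charge, and O2 is bonded to N9 alone and holds the formal negative charge. Reading the two drawings against each other: C6-O2 breaks and C6-N9 forms. The bond between N9 and O2 is drawn single on both sides. The whole reaction as drawn is `[H]/N=C(\N)[N:9](C)[O:2][CH2:6]C>>[H]/N=C(\N)[N+:9](C)([O-:2])[CH2:6]C`.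

Questions to carry along the path. Where do C6, O2 and N9 stand at points on the way up and on the way down? Where on the path does the transition state lie? How high is the barrier? Does the path run in one go or with a stop in between?

Two conventions, so that I do not mix things up later. For energies, the level is B3LYP-D3(BJ)/def2-SVP in the gas phase and the energies are given in electronic energy, unless something else is named; a barrier is counted from the minimum at the reactant end of the path. For the bonds, by bond order is meant the Wiberg bond order in the IAO basis.

Now walk it. On the way up, the thing to look at is C6 and its two neighbours, the oxygen it leaves and the nitrogen it goes to. 28% into the stretch of the path in which the bonds change, the electronic energy at B3LYP-D3(BJ)/def2-SVP in the gas phase stands at 57.3 kcal/mol above the minimum at the reactant end of the path; C6-N9 is 2.00 Å long (bond order 0.10), C6-O2 is 1.78 Å long (0.72).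

Next question is where the top is. In the calculation, the transition state lies at 60% of the stretch of the path in which the bonds change. As a label for that, judged by how far the bond changes have come, the transition state is central. For each bond's own progress I note two markers and leave them as they are: C6-O2 reaches half of its change at 50% of the stretch of the path in which the bonds change, and C6-N9 reaches half of its change at 62% of that stretch.

As for the shape of the whole profile, the path runs in one stage.

Past the top, look at the same three atoms again, now on the product side of the saddle point, with C6 between N9 and O2. 74% into the stretch of the path in which the bonds change, the electronic energy at B3LYP-D3(BJ)/def2-SVP in the gas phase stands at 66.5 kcal/mol above the minimum at the reactant end of the path; C6-N9 is 1.83 Å long (bond order 0.60), C6-O2 is 1.97 Å long (0.20).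

That leaves the height of the climb itself. The path's own top corresponds to a barrier of 68.9 kcal/mol in electronic energy above the minimum at the reactant end of the path at B3LYP-D3(BJ)/def2-SVP in the gas phase. Single-point energies on the same geometries yield a barrier of 69.0 kcal/mol in electronic energy above the minimum at the reactant end of the path at ωB97M-V/def2-TZVP//B3LYP-D3(BJ)/def2-SVP in the gas phase.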